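Notes to self, working from the drawing alone. The ring in `C[C:4]1=[C:8](Br)[C:9](=O)[C:7](=[O:1])[N:5]1C` has five atoms: N5, C4, C8, C9 and C7. N5 bears a methyl group, C4 a second methyl group and C8 a bromine atom. C7 and C9 are neighbouring carbonyl carbons, with O1 on C7 and an unlabelled oxygen on C9. C8-C4 is the one carbon-carbon double bond of the ring, and N5 closes the ring through C7 and C4. No atom in the reactant carries a formal charge.

The whole step as drawn: `C[C:4]1=[C:8](Br)[C:9](=O)[C:7](=[O:1])[N:5]1C>>C/[C:4]([C:8](Br)=[C:9]=O)=[N:5]\C.[C-:7]#[O+:1]`. As drawn, from left to right, this step is a loss of carbon monoxide from a pyrrole-2,3-dione to an imidoylketene.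

C7 is the atom to look at. It stands between N5 and C9 in the ring and carries O1. Two bonds break, N5-C7 and C7-C9, and both belong to C7. The ring is gone at that point, and one molecule becomes two. C7 and O1 leave as carbon monoxide, drawn with a triple bond between them, a negative formal charge on C7 and a positive one on O1. The other four ring atoms stay joined as an open chain. No bond forms between atoms that were apart: everything else is a change of order between atoms already bonded. N5-C4 rises to a double bond, C8-C4 drops to a single bond, and C9-C8 rises to a double bond. The open chain therefore has a new carbon-nitrogen double bond and a new ketene unit running from C8 through C9 to its oxygen. The methyl groups on N5 and C4 and the bromine atom on C8 stay where they were.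

On geometries from B3LYP-D3(BJ)/def2-SVP throughout: electronic energies in the gas phase, with barriers from the reactant at its lowest located minimum. 50.7 kcal/mol at B3LYP-D3(BJ)/def2-SVP, 45.6 kcal/mol at B3LYP-D3(BJ)/def2-TZVP: this step's barrier moves by -5.1 kcal/mol between the two. Eight of ten of the 125 steps of its class computed alike show a move between -5.6 kcal/mol and -4.6 kcal/mol, with a median of -5.1 kcal/mol: this step lies inside that span. A next step of this class computed alike: its barrier at B3LYP-D3(BJ)/def2-SVP plus the class's median, give or take 0.5 kcal/mol, is what to expect at B3LYP-D3(BJ)/def2-TZVP: it held in eight of ten or more of these steps. For this step the sum is 45.6 kcal/mol and the barrier at B3LYP-D3(BJ)/def2-TZVP 45.6 kcal/mol: 0.0 kcal/mol apart, within the allowance; without the median added the miss is 5.1 kcal/mol; this step is one of the 125 steps counted.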